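I begin with what the forecaster could see: the structures, the bonds that change, the level, the medium and the question asked. It could see no number of the calculation. I start from the same drawing.

The step as drawn is `FC(F)(F)Oc1co[c:5]([N:6]=[N+:4]=[N-:8])[n:3]1>>FC(F)(F)Oc1co[c:5]2[n:6][n:4][n:8][n:3]12`.

As drawn, from left to right, this step is an azide-tetrazole ring closure.

I read the left side. The starting ring has five atoms: three carbons, one oxygen and N3. C5 stands between the ring oxygen and N3. It carries the chain N6, N4, N8. N4 bears the formal positive charge and N8 the formal negative one. The trifluoromethoxy group stands on the ring carbon next to N3. Now the right side. The new bond N3-N8 closes a second ring of five atoms: N3, C5, N6, N4, N8. The two rings share the edge C5-N3. Nothing breaks as drawn. I commit to that reading and move on to the reasoning.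

The forecaster reasoned that bending the azide away from its linear shape would cost energy. It reasoned that N3 would have to give up some delocalization to attack N8. The forecaster judged N3 a modest nucleophile. The trifluoromethoxy group should pull electron density out of the ring, and that should weaken N3 further and push the barrier up. The new fused tetrazole should offset part of this, and that should keep the barrier from being prohibitive. The forecaster concluded that this balance would yield its figure for the barrier.

The forecaster pictured the azide strongly bent at the transition state, with N8 swung in toward N3. The new bond should be only partly formed at that point. Its distance should stay above the final single-bond length and clearly below a van der Waals contact. The forecaster reasoned that bending and bond formation would share the geometry change, and that the transition state would be central.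

That is the whole forecast. Now I turn to the calculation.

It locates a saddle point with a single imaginary frequency of 335i cm-1. The path runs in one stage.

The barrier comes next. Barriers are counted from the reactant at its lowest located minimum; unless something else is named they are given in electronic energy, in the gas phase, at ωB97M-V/def2-TZVP//B3LYP-D3(BJ)/def2-SVP. The climb comes out as a barrier of 29.9 kcal/mol in electronic energy above the reactant at its lowest located minimum at ωB97M-V/def2-TZVP//B3LYP-D3(BJ)/def2-SVP in the gas phase. The blind forecast of 24.0 kcal/mol for the barrier in electronic energy above the reactant at its lowest located minimum at ωB97M-V/def2-TZVP//B3LYP-D3(BJ)/def2-SVP in the gas phase was 5.9 kcal/mol too low.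

For the whole step, I also have a reaction energy of 15.2 kcal/mol in electronic energy between the separate, relaxed molecules of the two sides at ωB97M-V/def2-TZVP//B3LYP-D3(BJ)/def2-SVP in the gas phase.

Now the new bond. The optimised saddle point has N3-N8 at 1.81 Å at the transition state. The forecast of 2.00 Å for N3-N8 was 0.19 Å too long. The finished ring has N3-N8 at 1.35 Å at the product end of the path.

How far have the bonds come? The bond orders are of Wiberg's kind, in the IAO basis and the charges are IAO charges, at B3LYP-D3(BJ)/def2-SVP. The new bond shows a bond order of 0.60 for N3-N8 at the transition state, and N3-N8 has covered 50% of the way to its product bond order. Beside it stand three other bonds of the new ring: a bond order of 1.29 for C5-N6, a bond order of 1.36 for C5-N3 and a bond order of 1.99 for N4-N8.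

The blind forecast that the transition state would be central holds: the transition state is central.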